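Student: If the geometries stay the same, how far does the barrier of this step depend on the level of theory?

Tutor: Let us begin with the drawing, `C[C:4]([CH:9]=[CH2:8])=[CH2:6].O=[N+]([O-])/[CH:2]=[CH:3]/C(F)(F)F>>C[C:4]1=[CH:9][CH2:8][C@@H:3](C(F)(F)F)[C@H:2]([N+](=O)[O-])[CH2:6]1`. In the smaller molecule, C2 carries the nitro group, and its neighbour C3 carries the trifluoromethyl group. In the other molecule, C4 carries a methyl group and stands between C6 and C9. C9 is joined to C8, and C6 and C8 are the two methylene ends. Two bonds must form: C8-C3 and C6-C2. C3-C2, C8-C9 and C4-C6 each drop to a single bond, and C9-C4 rises to a double bond. The product as drawn is a six-membered ring.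

As drawn, from left to right, this step is a Diels-Alder reaction.

The saddle point, an exo transition state with the nitro group as reference, has its reacting atoms in a ring of six atoms. It was optimised at B3LYP-D3(BJ)/def2-SVP, and so were the minima on both sides. Every other level is a single point on those geometries. Which way does the barrier shift at each of them, and by how much? How high is it then? Energies are given in electronic energy at B3LYP-D3(BJ)/def2-SVP in the gas phase and a barrier is counted from the separated molecules, unless something else is named.

Begin with the two levels that differ from the geometry's own in the basis set alone. From B3LYP-D3(BJ)/def2-SVP to B3LYP-D3(BJ)/6-31G(d)//B3LYP-D3(BJ)/def2-SVP the barrier, counted from the separated molecules, moves by 0.3 kcal/mol: the two values count as about the same; both barriers are in electronic energy in the gas phase. With the second basis set, from B3LYP-D3(BJ)/def2-SVP to B3LYP-D3(BJ)/def2-TZVP//B3LYP-D3(BJ)/def2-SVP the barrier, counted from the separated molecules, rises by 5.5 kcal/mol; both barriers are in electronic energy in the gas phase.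

Three levels with other functionals remain. From B3LYP-D3(BJ)/def2-SVP to PBE0-D3(BJ)/def2-TZVP//B3LYP-D3(BJ)/def2-SVP the barrier, counted from the separated molecules, rises by 3.2 kcal/mol; both barriers are in electronic energy in the gas phase. The remaining two levels share one functional and differ in basis set. From B3LYP-D3(BJ)/def2-SVP to ωB97X-D/6-311+G(d,p)//B3LYP-D3(BJ)/def2-SVP the barrier, counted from the separated molecules, rises by 6.9 kcal/mol; both barriers are in electronic energy in the gas phase. For the other basis set, from B3LYP-D3(BJ)/def2-SVP to ωB97X-D/def2-SVP//B3LYP-D3(BJ)/def2-SVP the barrier, counted from the separated molecules, rises by 4.3 kcal/mol; both barriers are in electronic energy in the gas phase.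

Now to the heights themselves, level by level. On the geometries optimised at B3LYP-D3(BJ)/def2-SVP, the saddle point's and those of the minima on both sides, the barrier in electronic energy above the separated molecules in the gas phase comes to 3.9 kcal/mol at B3LYP-D3(BJ)/def2-SVP, 3.6 kcal/mol at B3LYP-D3(BJ)/6-31G(d), 9.4 kcal/mol at B3LYP-D3(BJ)/def2-TZVP, 7.1 kcal/mol at PBE0-D3(BJ)/def2-TZVP, 10.8 kcal/mol at ωB97X-D/6-311+G(d,p) and 8.2 kcal/mol at ωB97X-D/def2-SVP.

And what of the other end of the path, the product? Take the levels in the same order. The series opens with a -55.5 kcal/mol reaction energy at B3LYP-D3(BJ)/def2-SVP in the gas phase, in electronic energy, between the separate, relaxed molecules of the two sides. Next stands a -55.1 kcal/mol reaction energy at B3LYP-D3(BJ)/6-31G(d)//B3LYP-D3(BJ)/def2-SVP in the gas phase, in electronic energy, between the separate, relaxed molecules of the two sides. Then comes a -46.2 kcal/mol reaction energy at B3LYP-D3(BJ)/def2-TZVP//B3LYP-D3(BJ)/def2-SVP in the gas phase, in electronic energy, between the separate, relaxed molecules of the two sides. The fourth value is a -57.7 kcal/mol reaction energy at PBE0-D3(BJ)/def2-TZVP//B3LYP-D3(BJ)/def2-SVP in the gas phase, in electronic energy, between the separate, relaxed molecules of the two sides. The series goes on with a -57.3 kcal/mol reaction energy at ωB97X-D/6-311+G(d,p)//B3LYP-D3(BJ)/def2-SVP in the gas phase, in electronic energy, between the separate, relaxed molecules of the two sides and closes with a -63.2 kcal/mol reaction energy at ωB97X-D/def2-SVP//B3LYP-D3(BJ)/def2-SVP in the gas phase, in electronic energy, between the separate, relaxed molecules of the two sides.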